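`C[N+:5](=[CH2:7])[N-:2]C(=O)C(F)(F)F.Br[C:9]#[CH:4]`

Two bonds have to be made: C7-C4 forms and N2-C9 forms. Nothing is cut outright. I start from `C[N+:5](=[CH2:7])[N-:2]C(=O)C(F)(F)F` and `Br[C:9]#[CH:4]`. In the dipole, N5 carries the positive formal charge and a methyl group, and it is double-bonded to the methylene carbon C7. N2 carries the negative formal charge and the trifluoroacetyl group. In the alkyne, C9 bears the bromine and C4 bears the hydrogen.

I pair the ends. C7 goes to C4, the carbon with the hydrogen. N2 goes to C9, the carbon with the bromine. C7-N5 drops to a single bond. C4-C9 drops to a double bond. I draw the result: `C[N:5]1[CH2:7][CH:4]=[C:9](Br)[N:2]1C(=O)C(F)(F)F`. The product ring has five atoms, N5, C7, C4, C9 and N2. The bromine ends up next to the acylated nitrogen. Both formal charges are gone.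

Now the energies, and I fix the convention before any value: the level is B3LYP-D3(BJ)/def2-SVP in the gas phase and the energies are given in electronic energy, unless something else is named; a barrier is counted from the separated molecules. All stationary points were optimised there, and every other level is a single point on those structures.

How high is the climb to the saddle point? At the geometry's own level I get a 7.3 kcal/mol barrier in electronic energy above the separated molecules at B3LYP-D3(BJ)/def2-SVP in the gas phase. What does ring closure give back? The computed answer is a reaction energy of -61.9 kcal/mol in electronic energy between the separate, relaxed molecules of the two sides at B3LYP-D3(BJ)/def2-SVP in the gas phase.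

What does the next level say of the same step? I take them by name, one after another. The single points yield a 9.3 kcal/mol barrier in electronic energy above the separated molecules at PBE0-D3(BJ)/def2-TZVP//B3LYP-D3(BJ)/def2-SVP in the gas phase. As a shift, set against B3LYP-D3(BJ)/def2-SVP, PBE0-D3(BJ)/def2-TZVP//B3LYP-D3(BJ)/def2-SVP raises the barrier, counted from the separated molecules, by 2.0 kcal/mol, both in electronic energy in the gas phase. Beside it stands a reaction energy of -63.3 kcal/mol in electronic energy between the separate, relaxed molecules of the two sides at PBE0-D3(BJ)/def2-TZVP//B3LYP-D3(BJ)/def2-SVP in the gas phase.

One level is left. Here the calculation finds a 14.2 kcal/mol barrier in electronic energy above the separated molecules at ωB97X-D/def2-TZVP//B3LYP-D3(BJ)/def2-SVP in the gas phase. The product side comes with a reaction energy of -58.9 kcal/mol in electronic energy between the separate, relaxed molecules of the two sides at ωB97X-D/def2-TZVP//B3LYP-D3(BJ)/def2-SVP in the gas phase. How does this barrier stand against the starting value? Set against B3LYP-D3(BJ)/def2-SVP, ωB97X-D/def2-TZVP//B3LYP-D3(BJ)/def2-SVP raises the barrier, counted from the separated molecules, by 6.9 kcal/mol, both in electronic energy in the gas phase.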